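`O=[N+]([O-])/[CH:1]=[CH:7]/[CH:2]=[CH2:3].FC[CH:9]=[O:6]`

We start with the groups. A nitro group sits on C1, at one end of the chain C1, C7, C2, C3, and a fluoromethyl group sits on C9, the carbonyl carbon of the aldehyde. On the board we have `O=[N+]([O-])/[CH:1]=[CH:7]/[CH:2]=[CH2:3].FC[CH:9]=[O:6]>>O=[N+]([O-])[C@H:1]1[CH:7]=[CH:2][CH2:3][C@H:9](CF)[O:6]1`. The step drawn here, read from left to right, is a hetero-Diels-Alder reaction of a diene with a heterodienophile. Two bonds form, C3-C9 and C1-O6, and the reacting atoms make a ring of six atoms in an exo transition state. C9-O6, C3-C2 and C7-C1 each drop to a single bond, and C2-C7 rises to a double bond.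

What would we expect from these structures alone? The forecaster reasoned that the nitro group would deplete the diene and leave it a poor donor. It reasoned that the fluoromethyl group would leave the aldehyde carbonyl electron poor as well. With neither partner a good donor, the frontier orbital gap should stay large. The transition state should then lie above that of an unsubstituted diene with a simple aldehyde. For the reaction energy, the forecaster expected a gain from trading pi bonds for sigma bonds. It thought the nitro group would lose its conjugation once C1 was saturated. The forecaster mistakenly judged the new carbon-oxygen sigma bond weaker than a carbon-carbon one, though by average bond energies a carbon-oxygen bond is slightly stronger, and it expected both effects to trim the gain.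

Now we need energies. Here the level is ωB97M-V/def2-TZVP//B3LYP-D3(BJ)/def2-SVP in the gas phase, energies are told in electronic energy and a barrier is measured from the separated molecules, save where something else is named. For this saddle point, the calculation gives a barrier that comes to 26.8 kcal/mol above the separated molecules, in electronic energy at ωB97M-V/def2-TZVP//B3LYP-D3(BJ)/def2-SVP in the gas phase. The blind forecast of 30.0 kcal/mol for the barrier in electronic energy above the separated molecules at ωB97M-V/def2-TZVP//B3LYP-D3(BJ)/def2-SVP in the gas phase turned out 3.2 kcal/mol too high.

We now go through the kinds of energy for the same saddle point. The first entry on the board is a barrier that comes to 29.1 kcal/mol above the separated molecules, in electronic energy with zero-point energy at ωB97M-V/def2-TZVP//B3LYP-D3(BJ)/def2-SVP in the gas phase. After that comes a barrier that comes to 28.0 kcal/mol above the separated molecules, in enthalpy at ωB97M-V/def2-TZVP//B3LYP-D3(BJ)/def2-SVP in the gas phase. Then we write down a barrier that comes to 42.2 kcal/mol above the separated molecules, in free energy (harmonic, 1 atm) at ωB97M-V/def2-TZVP//B3LYP-D3(BJ)/def2-SVP in the gas phase.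

The treatment of low modes after Grimme places each vibration's entropy between that of a harmonic oscillator and that of a free rotor, the softer the vibration the closer to the rotor, and it leaves zero-point energy and enthalpy harmonic. That treatment gives a barrier that comes to 42.8 kcal/mol above the separated molecules, in free energy (low modes after Grimme, 1 atm) at ωB97M-V/def2-TZVP//B3LYP-D3(BJ)/def2-SVP in the gas phase. With the other standard state, we have a barrier that comes to 40.3 kcal/mol above the separated molecules, in free energy (harmonic, 1 M) at ωB97M-V/def2-TZVP//B3LYP-D3(BJ)/def2-SVP in the gas phase. Its partner with the softened modes is a barrier that comes to 40.9 kcal/mol above the separated molecules, in free energy (low modes after Grimme, 1 M) at ωB97M-V/def2-TZVP//B3LYP-D3(BJ)/def2-SVP in the gas phase.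

Next we keep the geometries and change the level. On the geometries optimised at B3LYP-D3(BJ)/def2-SVP, the saddle point's and those of the minima on both sides, the barrier in electronic energy above the separated molecules in the gas phase comes to 21.2 kcal/mol at B3LYP-D3(BJ)/def2-SVP, 25.7 kcal/mol at B3LYP-D3(BJ)/def2-TZVP, 26.6 kcal/mol at M06-2X/def2-TZVP, 28.7 kcal/mol at ωB97X-D/def2-TZVP and 26.8 kcal/mol at ωB97M-V/def2-TZVP. Against the geometry's own level, from B3LYP-D3(BJ)/def2-SVP to B3LYP-D3(BJ)/def2-TZVP//B3LYP-D3(BJ)/def2-SVP the barrier, counted from the separated molecules, rises by 4.5 kcal/mol; both barriers are in electronic energy in the gas phase. Likewise, from B3LYP-D3(BJ)/def2-SVP to M06-2X/def2-TZVP//B3LYP-D3(BJ)/def2-SVP the barrier, counted from the separated molecules, rises by 5.4 kcal/mol; both barriers are in electronic energy in the gas phase. In the same way, from B3LYP-D3(BJ)/def2-SVP to ωB97X-D/def2-TZVP//B3LYP-D3(BJ)/def2-SVP the barrier, counted from the separated molecules, rises by 7.5 kcal/mol; both barriers are in electronic energy in the gas phase.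

Where does the step lead? The path ends with a reaction energy that comes to -33.4 kcal/mol between the minima at the two ends of the path, in electronic energy at ωB97M-V/def2-TZVP//B3LYP-D3(BJ)/def2-SVP in the gas phase. The geometry's own level gives a reaction energy that comes to -31.5 kcal/mol between the minima at the two ends of the path, in electronic energy at B3LYP-D3(BJ)/def2-SVP in the gas phase. The free molecules give a reaction energy that comes to -34.0 kcal/mol between the separate, relaxed molecules of the two sides, in electronic energy at ωB97M-V/def2-TZVP//B3LYP-D3(BJ)/def2-SVP in the gas phase. The blind forecast of -14.0 kcal/mol for the reaction energy in electronic energy between the separate, relaxed molecules of the two sides at ωB97M-V/def2-TZVP//B3LYP-D3(BJ)/def2-SVP in the gas phase turned out 20.0 kcal/mol too high.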